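What sits on or next to the reacting atoms in `Br[C:2]([CH:3]=[CH2:8])=[CH2:9].COC(OC)/[CH:5]=[N:4]/C>>COC(OC)[C@H:5]1[CH2:9][C:2](Br)=[CH:3][CH2:8][N:4]1C`? In the diene `[CH2:8]=[CH:3][C:2](=[CH2:9])Br`, the end carbon C9 is joined to C2, which bears the bromine, while the end carbon C8 is joined to C3, which bears a hydrogen. In the heterodienophile `C/[N:4]=[CH:5]/C(OC)OC`, C5 carries the dimethoxymethyl group and N4 carries a methyl group.

As drawn, from left to right, this step is a hetero-Diels-Alder reaction of a diene with a heterodienophile.

Which bonds have to change? C9-C5 forms and C8-N4 forms, and the product `COC(OC)[C@H:5]1[CH2:9][C:2](Br)=[CH:3][CH2:8][N:4]1C` has a six-membered ring. C2-C3 rises to a double bond. C9-C2, C3-C8 and C5-N4 each drop to a single bond.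

How high should the climb be? The forecaster reasoned that the carbon-nitrogen double bond would be a poor partner because it carried no electron-withdrawing activation. The bromine was thought to perturb the diene only mildly. The nitrogen lone pair should add repulsion in the approach, and the acetal group should hinder it as well. The forecaster concluded that the barrier would stand above that of a simple hydrocarbon cycloaddition.

And the energy of the whole step? The forecaster reasoned that exchanging two pi bonds for two single bonds should release much energy. It argued that the carbon-nitrogen pi bond would be harder to break and that the new carbon-nitrogen bond would not fully compensate. The reaction was expected to be clearly exothermic, though less so than a hydrocarbon case.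

What does a number have to specify before it can be trusted? Unless something else is named, an energy here is an electronic energy at ωB97M-V/def2-TZVP on geometries from B3LYP-D3(BJ)/def2-SVP in the gas phase and a barrier is counted from the separated molecules.

On that convention the calculation yields a barrier that comes to 23.1 kcal/mol above the separated molecules, in electronic energy at ωB97M-V/def2-TZVP//B3LYP-D3(BJ)/def2-SVP in the gas phase. The blind forecast of 29.0 kcal/mol for the barrier in electronic energy above the separated molecules at ωB97M-V/def2-TZVP//B3LYP-D3(BJ)/def2-SVP in the gas phase proved 5.9 kcal/mol too high.

Is that the only height worth quoting? The zero-point correction brings a barrier that comes to 25.0 kcal/mol above the separated molecules, in electronic energy with zero-point energy at ωB97M-V/def2-TZVP//B3LYP-D3(BJ)/def2-SVP in the gas phase. Enthalpy is the next kind of energy, and it has a barrier that comes to 24.1 kcal/mol above the separated molecules, in enthalpy at ωB97M-V/def2-TZVP//B3LYP-D3(BJ)/def2-SVP in the gas phase.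

What about free energy? The harmonic treatment delivers a barrier that comes to 39.3 kcal/mol above the separated molecules, in free energy (harmonic, 1 atm) at ωB97M-V/def2-TZVP//B3LYP-D3(BJ)/def2-SVP in the gas phase. Treating the low modes after Grimme leaves a barrier that comes to 39.8 kcal/mol above the separated molecules, in free energy (low modes after Grimme, 1 atm) at ωB97M-V/def2-TZVP//B3LYP-D3(BJ)/def2-SVP in the gas phase.

One choice remains open. A standard state names the reference concentration of each dissolved species, the one at which its free energy is counted. On the molar standard state, the harmonic treatment has a barrier that comes to 37.4 kcal/mol above the separated molecules, in free energy (harmonic, 1 M) at ωB97M-V/def2-TZVP//B3LYP-D3(BJ)/def2-SVP in the gas phase. The low modes after Grimme, on that same standard state, have a barrier that comes to 37.9 kcal/mol above the separated molecules, in free energy (low modes after Grimme, 1 M) at ωB97M-V/def2-TZVP//B3LYP-D3(BJ)/def2-SVP in the gas phase.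

Where does the step lead? The path has a reaction energy of -29.4 kcal/mol between the minima at the two ends of the path, in electronic energy at ωB97M-V/def2-TZVP//B3LYP-D3(BJ)/def2-SVP in the gas phase. Its minima also show a reaction energy of -29.1 kcal/mol between the minima at the two ends of the path, in electronic energy at B3LYP-D3(BJ)/def2-SVP in the gas phase. The relaxed molecules show a reaction energy of -35.6 kcal/mol between the separate, relaxed molecules of the two sides, in electronic energy at ωB97M-V/def2-TZVP//B3LYP-D3(BJ)/def2-SVP in the gas phase. The blind forecast of -27.0 kcal/mol for the reaction energy in electronic energy between the separate, relaxed molecules of the two sides at ωB97M-V/def2-TZVP//B3LYP-D3(BJ)/def2-SVP in the gas phase proved 8.6 kcal/mol too high. The path computed for this step runs through the endo saddle point, though the exo one is lower in energy.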